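The ring of atoms in which the bonds change closes on the right-hand side of this reaction: `[N-:6]=[N+:9]=[O:7].Brc1ccc(C[C:3]#[CH:4])cc1>>Brc1ccc(C[c:3]2[o:7][n:9][n:6][cH:4]2)cc1`. As drawn, from left to right, this step is a 1,3-dipolar cycloaddition of nitrous oxide to an alkyne. The left-hand side holds two molecules. One is the three-atom chain `[N-:6]=[N+:9]=[O:7]`, with N6 at one end, O7 at the other and N9 between them; as drawn, N6 carries the formal negative charge and N9 the formal positive one. The other is the alkyne `[CH:4]#[C:3]Cc1ccc(Br)cc1`, whose triple bond joins C3 and C4. C4 is the terminal carbon and bears a hydrogen atom. C3 bears a methylene group, which links the alkyne to a benzene ring with a bromine atom para to that methylene. The right-hand side holds one molecule, `Brc1ccc(C[c:3]2[cH:4][n:6][n:9][o:7]2)cc1`, with a five-membered ring of one oxygen, two nitrogens and two carbons. Three of its atoms, O7, N9 and N6, come from the chain, and two, C3 and C4, from the alkyne. Two bonds are new: O7-C3 joins the oxygen end of the chain to the alkyne carbon that bears the methylene group, and N6-C4 joins the nitrogen end to the alkyne carbon that bears hydrogen. The drawing breaks no bond outright. O7-N9 drops to a single bond, and C3-C4, triple on the left, is a double bond in the ring. Both formal charges are gone on the right-hand side. A reaction energy here is the product side's energy less the reactant side's, taken between the separate, relaxed molecules of the two sides; the class is one in which two molecules become one; the level is B3LYP-D3(BJ)/def2-SVP in the gas phase, for geometries and harmonic frequencies too; each species counts as an ideal gas at 1 atm, 298.15 K. This step's reaction energy is -47.1 kcal/mol in electronic energy and -31.8 kcal/mol in free energy: a correction of +15.3 kcal/mol. +13.0 kcal/mol is the entropy term by itself: two freely moving molecules have become one, which trades translation and rotation for vibration; the rest of the correction, +2.3 kcal/mol, is zero-point energy and thermal enthalpy. For the 22,021 computed steps of whatever class in which two molecules become one, the largest with 28 non-hydrogen atoms, the corrections have their median at +18.1 kcal/mol; +16.1 kcal/mol to +19.7 kcal/mol holds four in five; without a class to go by, the estimate is the electronic reaction energy plus 18.1 kcal/mol, give or take 2.0 kcal/mol. That margin comes from the classes counted, most of them cycloadditions, and does not hold for every class: many steps that join two molecules add only about 15 kcal/mol. Counting this class alone, 56 steps give a median correction of +15.6 kcal/mol, four in five between +14.5 kcal/mol and +16.6 kcal/mol; this step's own correction lies inside that range. To estimate the reaction energy in free energy of a further step of this class, add 15.6 kcal/mol to its electronic reaction energy and allow 1.1 kcal/mol, as far as that range reaches from the median; it is the correction's spread that the margin measures: how accurate the reaction energy is at this level is another matter. Here the rule by the count of molecules yields -29.0 kcal/mol and the calculation -31.8 kcal/mol: a gap of 2.8 kcal/mol, outside that rule's margin of 2.0 kcal/mol. With the class's median instead, -47.1 kcal/mol plus 15.6 kcal/mol makes -31.5 kcal/mol, 0.3 kcal/mol away from the computed -31.8 kcal/mol, inside the class's margin of 1.1 kcal/mol; here the class's rule comes nearer.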